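A terminal alkyne, with a carbon bearing two methyl groups and an aryl ring right next to the triple bond, stands beside boron trichloride: `CC(C)(c1cccc(Cl)c1)[C:4]#[CH:1].Cl[B:6](Cl)[Cl:2]>>CC(C)(c1cccc(Cl)c1)/[C:4](=[CH:1]/[B:6](Cl)Cl)[Cl:2]`. As drawn, from left to right, this step is a haloboration of an alkyne, boron and the halogen adding to one side over four centres.

The alkyne end, C1, carries one hydrogen beside its triple bond. Its neighbour C4 carries no hydrogen; its one substituent is the carbon with the two methyl groups and the aryl ring, and that carbon has no hydrogen of its own. The aryl ring is a benzene ring with one chlorine substituent, meta to the point where it is attached. In the other molecule, B6 has three bonds, all of them to chlorine atoms, and the one chlorine that changes partner is labelled Cl2.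

Reading across the arrow, C1-B6 forms, which puts boron on the terminal carbon of the alkyne. C4-Cl2 forms, which puts the chlorine on the internal carbon. B6-Cl2 breaks. C1-C4 is a triple bond on the left and a double bond on the right. The product is a single molecule, an alkene: C1 now bears its hydrogen and a boron atom with two chlorines, and C4 bears Cl2 and the carbon with the two methyl groups and the aryl ring.

Both barriers count from the separated molecules, at B3LYP-D3(BJ)/def2-SVP, with geometries and harmonic frequencies of that level, as ideal gases at 298.15 K and 1 atm each; in this class two molecules meet at the saddle point. Zero-point energy, thermal enthalpy and entropy all change on the way up; the first two changes, and minus the temperature times the third, make the electronic barrier a free energy of activation. The electronic barrier of this step, 5.8 kcal/mol, becomes 18.4 kcal/mol in free energy: the correction amounts to +12.6 kcal/mol. Two molecules become one unit at the saddle point, so free motion turns into vibration: the entropy term alone comes to +12.4 kcal/mol. 87 of this class's steps give a median correction of +12.6 kcal/mol; their middle four fifths span +11.2 kcal/mol to +13.9 kcal/mol; the step told here lies inside that range. With 12.6 kcal/mol added, the electronic barrier met the barrier in free energy within 1.4 kcal/mol in at least four of five counted steps; the same serves for a further step of the class. For this step the sum is 18.4 kcal/mol, the computed barrier 18.4 kcal/mol: a gap of 0.0 kcal/mol, inside the margin.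

How often such an estimate holds was counted on some computed cases of the class; for further cases it may hold less often.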